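Student: Can you walk me through this step, from the two reactants on the left of the arrow to the product on the right?

Tutor: Gladly. Start at the reactant end of the path, where every bond still stands as drawn. One reactant is the ring `[cH:9]1[cH:11][cH:10][n:7][n:8][cH:5]1`, the other the alkene `C[C:1]([N+](=O)[O-])=[CH2:2]`. The whole step, with its labels, is `[cH:9]1[cH:11][cH:10][n:7][n:8][cH:5]1.C[C:1]([N+](=O)[O-])=[CH2:2]>>C[C@:1]1([N+](=O)[O-])[C@H:5]2[CH:9]=[CH:11][C@H:10]([N:7]=[N:8]2)[CH2:2]1`. The step drawn here, read from left to right, is a Diels-Alder reaction of an azine with an alkene or allene.

Let us read the structures slowly. The ring has six atoms, and two of them, N7 and N8, are neighbours. Going round from N8 you pass C5, C9, C11 and C10, and C10 is joined to N7. So C5 and C10 each carry one nitrogen, and they stand opposite each other in the ring. In the alkene, C1 bears a methyl group and the nitro group, and C2 is the methylene end.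

Now turn to the right-hand side, `C[C@@:1]1([N+](=O)[O-])[CH2:2][C@@H:10]2[CH:11]=[CH:9][C@H:5]1[N:8]=[N:7]2`. Two bonds form: C10-C2 and C5-C1. C5 and C10 are now linked by three bridges of two atoms each: C9 and C11, N8 and N7, C1 and C2. In the product C2-C1 is drawn as a single bond. N7-N8 and C9-C11 are drawn as double bonds, and C10-N7, N8-C5, C11-C10 and C9-C5 as single bonds.

To follow these bonds along the path we need two conventions. By bond order is meant the Wiberg bond order in the IAO basis, by charge the IAO charge. The setting, unless another is named: electronic energy, B3LYP-D3(BJ)/def2-SVP, the gas phase, with a barrier measured from the complex of the two partners.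

Now watch the pairs C10 with C2 and C5 with C1 on the way up. Once 25% of the stretch of the path in which the bonds change lies behind, the electronic energy at B3LYP-D3(BJ)/def2-SVP in the gas phase has come to 20.7 kcal/mol above the complex of the two partners; C10-C2 measures 2.28 Å (bond order 0.18), C5-C1 measures 2.49 Å (0.11).

Where does the transition state lie? 51% of the stretch of the path in which the bonds change lies before the transition state. And judged by the bond orders, how far along is it? Early or late is judged here by the bond orders: on average the two forming bonds have come 44% of their way at the transition state (early under 40%, late over 60%), which makes it central; the place on the way, in per cent of the stretch, is a second measure.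

How high is it? The climb comes out as a 28.7 kcal/mol barrier at B3LYP-D3(BJ)/def2-SVP in the gas phase, in electronic energy, above the complex of the two partners. Beside it stands a 30.0 kcal/mol barrier at ωB97M-V/def2-TZVP//B3LYP-D3(BJ)/def2-SVP in the gas phase, in electronic energy, above the complex of the two partners. The path has a single stage.

Now look again at C10-C2 and C5-C1, on the product side of the transition state. Once 73% of the stretch of the path in which the bonds change lies behind, the electronic energy at B3LYP-D3(BJ)/def2-SVP in the gas phase has come to 21.0 kcal/mol above the complex of the two partners; C10-C2 measures 1.72 Å (bond order 0.81), C5-C1 measures 2.04 Å (0.60).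

The point at 73% of that stretch is not the path's end: its energy stands 21.1 kcal/mol above the minimum at the product end of the path. The step comes with a -0.1 kcal/mol reaction energy at B3LYP-D3(BJ)/def2-SVP in the gas phase, in electronic energy, between the minima at the two ends of the path. For steps of this kind the more reliable ωB97M-V/def2-TZVP puts the reaction energy about 6 kcal/mol lower than B3LYP-D3(BJ)/def2-SVP does, which would make it about -6 kcal/mol for this step.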